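Which bonds change in the step `O=[N+]([O-])c1cccc([N+:2]([CH-:4][CH:9]=[CH2:8])=[CH2:3])c1>>O=[N+]([O-])c1cccc([N:2]2[CH:4]=[CH:9][CH2:8][CH2:3]2)c1`, and how high is its barrier?

Nitrogen N2 bears three groups in the reactant: an aryl ring with a nitro group meta to N2, the methylene carbon C3, and the carbon C4. C3 has two hydrogens and is joined to N2 by a double bond, and N2 carries a formal positive charge. C4 has one hydrogen and a formal negative charge, and it bears a vinyl group made up of C9, the inner carbon with one hydrogen, and C8, the methylene end with two hydrogens. As drawn, from left to right, this step is a 1,5-electrocyclisation of a C-vinyl azomethine ylide.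

The reacting atoms form an open chain that runs from C3 through N2, C4 and C9 to C8, and both ends of that chain are methylene carbons. The aryl ring stands on N2, outside the chain, and the nitro group keeps its own bonds and formal charges. One bond forms: C3-C8 joins the two ends of the chain. No bond breaks as drawn. N2-C3 drops to a single bond, C9-C8 drops to a single bond, and C4-C9 rises to a double bond.

The product `O=[N+]([O-])c1cccc([N:2]2[CH:4]=[CH:9][CH2:8][CH2:3]2)c1` holds a new five-membered ring with one nitrogen atom and one carbon-carbon double bond. N2 now bears three single bonds, to the aryl ring, C3 and C4, and the formal charges on N2 and C4 are gone.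

Counted from the reactant at its lowest located minimum: electronic energies, gas phase, geometries from B3LYP-D3(BJ)/def2-SVP throughout. At B3LYP-D3(BJ)/def2-SVP this step's barrier is 8.5 kcal/mol, at ωB97M-V/def2-TZVP 7.0 kcal/mol: a move by -1.5 kcal/mol. In its class, 49 steps computed alike, the same change comes to -1.6 kcal/mol in the median and to between -1.9 kcal/mol and -0.7 kcal/mol in eight of ten: this step lies inside that span. In eight of ten or more of these steps the class's median, added to the barrier at B3LYP-D3(BJ)/def2-SVP, gave the barrier at ωB97M-V/def2-TZVP to within 0.9 kcal/mol: on a next step of the class computed alike allow for that much. For this step the sum is 6.9 kcal/mol and the barrier at ωB97M-V/def2-TZVP 7.0 kcal/mol: 0.1 kcal/mol apart, within the allowance; with nothing added the two barriers lie 1.5 kcal/mol apart; this step is one of the 49 steps counted.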